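What sits on the reacting atoms? The drawing has to answer that before anything else: `N#C[C:6]1=[CH:5][CH:7]=[CH:4]CC1.C[C:3]#[C:8]C#N>>C[C:3]1=[C:8](C#N)[C@@H:4]2CC[C@@:6]1(C#N)[CH:5]=[CH:7]2`. C6 carries a cyano group and stands next to C5. C4 carries one hydrogen and no cyano group. On the alkyne, C3 carries a methyl group and C8 a cyano group.

As drawn, from left to right, this step is a Diels-Alder reaction with an alkyne as the dienophile.

What has to change? New bonds close at C6-C3 and C4-C8. C5-C7 gains double-bond character, while C6-C5 and C7-C4 drop to a single bond and C3-C8 drops from a triple to a double bond. At the transition state the reacting atoms form a ring of six atoms.

What could one say about the height of that saddle point from the drawing alone? The forecaster reasoned that the cyano group on C8 should lower the empty orbital of the alkyne and make it a good partner. It reasoned that the cyano group on C6 should lower the filled orbital of the diene and weaken the match. The forecaster assumed that the ring would lock the diene into its reactive conformation. The forecaster concluded that the barrier would be settled by the locked diene weighed against the mismatched polarities. The forecaster reasoned that trading a triple bond and two pi bonds for two new sigma bonds and two double bonds should release much energy. It expected the bicyclic framework and the lost conjugation of the cyano group to take some of that back.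

A height means nothing until its terms are fixed. Unless the sentence names something else, read every energy as electronic energy at ωB97M-V/def2-TZVP on geometries from B3LYP-D3(BJ)/def2-SVP in the gas phase and every barrier as measured from the separated molecules.

How high is the saddle point, then? The calculation arrives at a barrier that comes to 22.8 kcal/mol above the separated molecules, in electronic energy at ωB97M-V/def2-TZVP//B3LYP-D3(BJ)/def2-SVP in the gas phase. The blind forecast of 25.0 kcal/mol for the barrier in electronic energy above the separated molecules at ωB97M-V/def2-TZVP//B3LYP-D3(BJ)/def2-SVP in the gas phase proved 2.2 kcal/mol too high.

Does that figure depend on the method? Here one set of structures, the saddle point and the minima on both sides as optimised at B3LYP-D3(BJ)/def2-SVP, gives a barrier in electronic energy above the separated molecules in the gas phase of 18.0 kcal/mol at B3LYP-D3(BJ)/def2-SVP, 21.2 kcal/mol at M06-2X/6-311+G(d,p), 20.4 kcal/mol at M06-2X/6-31G(d), 22.9 kcal/mol at M06-2X/def2-TZVP and 22.8 kcal/mol at ωB97M-V/def2-TZVP. How far does each method stand from the one that made the geometries? Take one comparison: in electronic energy in the gas phase, the change from B3LYP-D3(BJ)/def2-SVP to M06-2X/6-31G(d)//B3LYP-D3(BJ)/def2-SVP raises the barrier, counted from the separated molecules, by 2.4 kcal/mol. Next, in electronic energy in the gas phase, the change from B3LYP-D3(BJ)/def2-SVP to M06-2X/6-311+G(d,p)//B3LYP-D3(BJ)/def2-SVP raises the barrier, counted from the separated molecules, by 3.2 kcal/mol. And for the third, in electronic energy in the gas phase, the change from B3LYP-D3(BJ)/def2-SVP to M06-2X/def2-TZVP//B3LYP-D3(BJ)/def2-SVP raises the barrier, counted from the separated molecules, by 4.9 kcal/mol.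

What of a surrounding medium? Four continuum calculations address this. In the first, the barrier, counted from the separated molecules, rises by 1.3 kcal/mol on the way from the gas phase into a conductor-like polarizable continuum model of acetonitrile, at B3LYP-D3(BJ)/def2-SVP, in electronic energy. Changing the model, the barrier, counted from the separated molecules, rises by 2.1 kcal/mol on the way from the gas phase into the SMD (solvation model based on density) continuum model of acetonitrile, at B3LYP-D3(BJ)/def2-SVP, in electronic energy. In the other solvent, the barrier, counted from the separated molecules, moves by 0.6 kcal/mol on the way from the gas phase into a conductor-like polarizable continuum model of toluene, at B3LYP-D3(BJ)/def2-SVP, in electronic energy: the two values count as about the same. With the second model there, the barrier, counted from the separated molecules, rises by 2.4 kcal/mol on the way from the gas phase into the SMD (solvation model based on density) continuum model of toluene, at B3LYP-D3(BJ)/def2-SVP, in electronic energy.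

Where does the step lead?

The path shows a reaction energy of -42.5 kcal/mol between the minima at the two ends of the path, in electronic energy at ωB97M-V/def2-TZVP//B3LYP-D3(BJ)/def2-SVP in the gas phase. The same path shows a reaction energy of -35.5 kcal/mol between the minima at the two ends of the path, in electronic energy at B3LYP-D3(BJ)/def2-SVP in the gas phase. The two sides show a reaction energy of -49.1 kcal/mol between the separate, relaxed molecules of the two sides, in electronic energy at ωB97M-V/def2-TZVP//B3LYP-D3(BJ)/def2-SVP in the gas phase. The blind forecast of -42.0 kcal/mol for the reaction energy in electronic energy between the separate, relaxed molecules of the two sides at ωB97M-V/def2-TZVP//B3LYP-D3(BJ)/def2-SVP in the gas phase proved 7.1 kcal/mol too high.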